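On a drawing like this, I check what sits on the reacting atoms: `FC(F)(F)[CH:8]=[CH2:4].C[C:6](=[O:3])[O:1][OH:7]>>FC(F)(F)[C@@H:8]1[CH2:4][O:7]1.C[C:6]([OH:3])=[O:1]`. In the alkene `[CH2:4]=[CH:8]C(F)(F)F`, C8 carries one hydrogen and a trifluoromethyl group, and C4 is a plain methylene end with two hydrogens. The three fluorines sit on the carbon next to C8, and none of them sits on a reacting atom. The two alkene carbons carry nothing else beyond each other. In the peracid `C[C:6](=[O:3])[O:1][OH:7]`, C6 carries a methyl group, the doubly bonded O3 and the singly bonded O1. O1 is joined to O7, and O7 carries H7. The reacting end of this molecule is therefore a chain of two oxygens with a hydrogen at its tip, attached to a carbonyl carbon that bears a methyl group.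

As drawn, from left to right, this step is an epoxidation of an alkene by a peracid (the Prilezhaev reaction).

The oxygen that moves across is O7. It ends up bonded to both alkene carbons, so C4-O7 forms and C8-O7 forms. The C4-C8 bond drops to a single bond. The product `FC(F)(F)[C@@H:8]1[CH2:4][O:7]1` is an epoxide, a three-membered ring of two carbons and one oxygen, with the trifluoromethyl group attached to one ring carbon. C8 now carries four different groups: hydrogen, trifluoromethyl, C4 and O7. It is drawn as one of its two mirror forms.

To release O7, the O7-O1 bond breaks. The O7-H7 bond breaks too, and H7 stays within the reacting pair: H7-O3 forms on the oxygen that was the carbonyl oxygen. On the acid side, C6-O3 drops to a single bond and O1-C6 rises to a double bond, so the two oxygens on C6 swap roles. The second product `C[C:6](=[O:1])[OH:3]` is acetic acid. The count for the step as drawn is three bonds formed, two broken and three changed in order. The methyl group on C6, the trifluoromethyl group and the hydrogens on C4 and C8 come through as drawn.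

Energies are electronic, at B3LYP-D3(BJ)/def2-SVP in the gas phase, counted from the complex of the two partners; how far a bond has come means the share made of its change in Wiberg bond order between the path's two ends. The step has a barrier of 24.0 kcal/mol and a reaction energy of -55.3 kcal/mol. The saddle point in numbers: C4-O7 1.97 Å (bond order 0.39), C8-O7 2.02 Å (bond order 0.35), H7-O3 1.50 Å (bond order 0.22), O7-H7 1.04 Å (bond order 0.65) and O7-O1 1.86 Å (bond order 0.50). 34%: so far, on the mean, the several forming and breaking bonds have come at the saddle point; over 120 steps of the class, computed alike, the median is 28%, and the middle eight tenths run from 23% to 32%: this step lies over the upper end of that span. Of these steps the half with a reaction energy of -52.6 kcal/mol or under has its saddle points at a median of 27%, the other half at 29%: in this class the bonds have come less far at the saddle points of the more downhill steps; this step is of the more downhill half. Three classes computed alike, in the order of their median reaction energies, each with that median and with the median of how far the bonds have come at its saddle points: this step's class, 120 steps: -52.6 kcal/mol, 28%; a [2+2] cycloaddition of two ketenes to a cyclobutane-1,3-dione, 68 steps: -27.8 kcal/mol, 39%; a Cope rearrangement, 509 steps: -2.0 kcal/mol, 49%. In this step's class the bonds have come within 5 points of the class's median in eight of ten or more of the steps: so much to allow for on a next step of the class; less far the more downhill that next step is.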